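The left side of `CCCC(=O)[N:2]=[S@:4](C)[CH2:3][CH:7]=[CH2:9]>>CCCC(=O)[N:2]([CH2:9][CH:7]=[CH2:3])[S:4]C` has a sulfur, S4, drawn with a defined configuration and bearing a methyl group, a double bond to N2 and the methylene carbon C3. N2 carries a butanoyl group. C3 is one end of an allyl group: it is joined to the methine carbon C7, and C7 is doubly bonded to the terminal methylene carbon C9. As drawn, from left to right, this step is a [2,3] rearrangement of an allyl sulfilimine to an N-allyl sulfenamide.

The reacting atoms form an open chain of five in the reactant, running N2, S4, C3, C7, C9. On the product side, C9-N2 is a new bond between the two ends of that chain, and C3-S4 is gone from within it. C7-C3 rises to a double bond, and C9-C7 drops to a single bond. N2 in the product is a neutral nitrogen with three single bonds, to the carbonyl carbon of the butanoyl group, to S4 and to C9. S4 has two partners there, N2 and the methyl carbon. C9 is now the methylene carbon attached to nitrogen, and C3 is the terminal methylene carbon of the allyl group.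

The energies are electronic, in the gas phase; a reaction energy is the difference between the reactant and the product, each at its lowest located minimum; the geometries come from B3LYP-D3(BJ)/def2-SVP and stay the same at both levels. From M06-2X/def2-TZVP to ωB97M-V/def2-TZVP this step's reaction energy goes from -21.0 kcal/mol to -19.6 kcal/mol, a shift of +1.4 kcal/mol. Within the class, over 70 counted steps, the shift has a median of +1.2 kcal/mol, eight of ten from +0.4 kcal/mol to +1.8 kcal/mol; this step, one of those counted, lies inside that span. As to a further step of the class, add 1.2 kcal/mol to the value at M06-2X/def2-TZVP, and the result estimates that step's reaction energy at ωB97M-V/def2-TZVP, give or take 0.8 kcal/mol, that span's farthest reach from its median; the margin tells how well the one level can stand in for the other in this class, not how accurate either is; in this class the margin exceeds half of the median shift (0.8 kcal/mol against 1.2 kcal/mol): eight of ten counted steps shift the same way, by anything from +0.4 kcal/mol to +1.8 kcal/mol, so the rule gives the direction rather than the size. For this step the rule yields -21.0 kcal/mol plus 1.2 kcal/mol, that is -19.8 kcal/mol; the calculation at ωB97M-V/def2-TZVP has -19.6 kcal/mol; the two values lie 0.2 kcal/mol apart, inside the margin; taken over unchanged, the value at M06-2X/def2-TZVP would lie 1.4 kcal/mol from the one at ωB97M-V/def2-TZVP.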